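`[H]/N=[C:7](/N)[O:5][C:9](C#C)=[CH2:3]`

Four atoms, C7, O5, C9 and C3, form the ring of reacting atoms at the saddle point of this rearrangement. The reactant `[H]/N=[C:7](/N)[O:5][C:9](C#C)=[CH2:3]` carries an amidine carbon, C7, bound to the oxygen O5. O5 in turn sits on C9, which bears an ethynyl group and a terminal methylene, C3. In the product `[H]/N=[C:7](/N)[CH2:3][C:9](C#C)=[O:5]` the amidine carbon is attached to C3, and O5 belongs to a carbonyl group on C9. Reading one structure against the other gives the list of changes. C7-O5 breaks. C7-C3 forms. C9-O5 rises to a double bond, and C9-C3 drops to a single bond. The amidine group thus migrates from the oxygen end to the carbon end of a three-atom unit, and the ethynyl group, the imine nitrogen and the amino group keep their bonds throughout.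

The saddle point and the minima on both sides of it were optimised at one level, and every other level enters as a single point on those geometries. Two questions are open. How high is the barrier of the migration at the level of the geometries? How does that number differ at the other two levels? For the energies a convention is needed: the level is B3LYP-D3(BJ)/def2-SVP in the gas phase and the energies are given in electronic energy, unless something else is named; a barrier is counted from the minimum at the reactant end of the path. For the migration of C7, the calculation gives a barrier of 57.3 kcal/mol in electronic energy above the minimum at the reactant end of the path at B3LYP-D3(BJ)/def2-SVP in the gas phase. The balance between the two ends of the path is a -11.3 kcal/mol reaction energy in electronic energy between the minima at the two ends of the path at B3LYP-D3(BJ)/def2-SVP in the gas phase.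

The next level in the order of the names has the same basis set. The single points yield a barrier of 58.0 kcal/mol in electronic energy above the minimum at the reactant end of the path at B3LYP/def2-SVP//B3LYP-D3(BJ)/def2-SVP in the gas phase. Beside it stands a -11.2 kcal/mol reaction energy in electronic energy between the minima at the two ends of the path at B3LYP/def2-SVP//B3LYP-D3(BJ)/def2-SVP in the gas phase. As for the shift, in electronic energy in the gas phase, the change from B3LYP-D3(BJ)/def2-SVP to B3LYP/def2-SVP//B3LYP-D3(BJ)/def2-SVP moves the barrier, counted from the minimum at the reactant end of the path, by 0.7 kcal/mol, which counts as about the same.

The third level carries another name in both of its parts. Here the same geometries give a barrier of 61.8 kcal/mol in electronic energy above the minimum at the reactant end of the path at ωB97M-V/def2-TZVP//B3LYP-D3(BJ)/def2-SVP in the gas phase. The two minima are separated by a -11.1 kcal/mol reaction energy in electronic energy between the minima at the two ends of the path at ωB97M-V/def2-TZVP//B3LYP-D3(BJ)/def2-SVP in the gas phase. Against the level of the geometries, in electronic energy in the gas phase, the change from B3LYP-D3(BJ)/def2-SVP to ωB97M-V/def2-TZVP//B3LYP-D3(BJ)/def2-SVP raises the barrier, counted from the minimum at the reactant end of the path, by 4.5 kcal/mol.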